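`C/[N+:8]([CH2-:7])=[CH:3]/C.C/[CH:6]=[CH:2]\CO`

Two bonds have to be made, C3-C6 and C7-C2, and I read them off `C/[N+:8]([CH2-:7])=[CH:3]/C.C/[CH:6]=[CH:2]\CO>>C[N:8]1[CH2:7][C@H:2](CO)[C@H:6](C)[C@H:3]1C`. As drawn, from left to right, this step is a 1,3-dipolar cycloaddition of an azomethine ylide to an alkene. I take the partners one at a time. The ylide is `C/[N+:8]([CH2-:7])=[CH:3]/C`. N8 carries a methyl group and a positive formal charge. C7 is a methylene end with a negative formal charge. C3 is double-bonded to N8 and carries a methyl group. The alkene is `C/[CH:6]=[CH:2]\CO`. C6 carries a methyl group. C2 carries a hydroxymethyl group. A double bond joins C6 and C2.

Now I link the partners. C3-C6 is one new bond. C7-C2 is the other new bond. C7 and C3 are both joined to N8, so a ring closes through N8. The product is `C[C@H:6]1[C@@H:2](CO)[CH2:7][N:8](C)[C@@H:3]1C`, a ring of five atoms with one nitrogen among them. That settles the old bonds too. C3-N8 drops to a single bond. C6-C2 drops to a single bond. The drawing shows no bond that breaks outright. C2, C3 and C6 are stereocentres in the drawn product. The transition state in the calculation has the endo shape, with methyl as the reference group.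

I have the structures, so I fix my yardsticks next. Unless something else is named, barriers are counted from the complex of the two partners and given in electronic energy, in the gas phase, at B3LYP-D3(BJ)/def2-SVP. By bond order is meant the Wiberg bond order in the IAO basis, by charge the IAO charge.

I put my eye on the atom pairs of C3-C6 and C7-C2. Once 1% of the stretch of the path in which the bonds change lies behind, the electronic energy at B3LYP-D3(BJ)/def2-SVP in the gas phase has come to 4.2 kcal/mol above the complex of the two partners; C3-C6 measures 2.74 Å (bond order 0.07), C7-C2 measures 3.05 Å (0.06).

The top of the climb comes next. How high is it? The calculation gives a barrier of 9.8 kcal/mol above the complex of the two partners, in electronic energy at B3LYP-D3(BJ)/def2-SVP in the gas phase. Right beside it stands a barrier of 11.4 kcal/mol above the complex of the two partners, in electronic energy at ωB97M-V/def2-TZVP//B3LYP-D3(BJ)/def2-SVP in the gas phase.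

Where does the transition state lie? The transition state is reached at 38% of the stretch of the path in which the bonds change.

How far have the two forming bonds come at that point? At the transition state the two forming bonds stand, on average, at 30% of their change in bond order; under 40% counts as early and over 60% as late, so it is early; the per cent of the stretch measures something else, the place on the way.

The path has a single stage.

I go past the saddle point now and return to C3-C6 and C7-C2. Once 98% of the stretch of the path in which the bonds change lies behind, the electronic energy at B3LYP-D3(BJ)/def2-SVP in the gas phase has come to 36.2 kcal/mol below the complex of the two partners; C3-C6 measures 1.58 Å (bond order 0.95), C7-C2 measures 1.77 Å (0.90). From the point at 98% of that stretch the energy has 18.8 kcal/mol yet to fall to the minimum at the product end of the path. The calculation gives a reaction energy that comes to -55.0 kcal/mol between the minima at the two ends of the path, in electronic energy at B3LYP-D3(BJ)/def2-SVP in the gas phase.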